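`COc1ccc([C:1](=[O:10])[CH:7]=[C:4]=[O:8])cc1.C[C:9]#[CH:3]`

On the ketene side, the methoxyphenyl ring sits on C1, which also bears O10 and is joined through C7 to the ketene carbon C4 with its O8. On the alkyne, C9 bears the methyl group and C3 bears a hydrogen. Written out, the step is `COc1ccc([C:1](=[O:10])[CH:7]=[C:4]=[O:8])cc1.C[C:9]#[CH:3]>>COc1ccc(-[c:1]2[o:10][c:9](C)[cH:3][c:4](=[O:8])[cH:7]2)cc1`. The step drawn here, read from left to right, is a [4+2] cycloaddition of an alpha-oxoketene with an alkyne to a 4H-pyran-4-one. Two bonds form, O10-C9 and C4-C3. The product is a six-membered ring with one oxygen in it, and the methoxyphenyl ring and the methyl group stay on as substituents.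

What should this cost? The forecaster pictured one concerted event with both bonds forming in it. The forecaster reasoned that the methoxyphenyl group would push electron density toward the ketene and damp its electrophilicity. It judged that an unactivated alkyne would be a poor partner because a triple bond should be stiff. The forecaster concluded that both factors would push the barrier up. The forecaster reasoned that the step would release energy: a cumulated ketene and a triple bond would be consumed, two strong new single bonds would be made, and the ring would gain delocalisation between its oxygen and its carbonyl.

Now, where does the barrier land? Unless something else is named, an energy here is an electronic energy at ωB97M-V/def2-TZVP on geometries from B3LYP-D3(BJ)/def2-SVP in the gas phase, and a barrier is counted from the separated molecules. The calculation gives a barrier of 20.4 kcal/mol in electronic energy above the separated molecules at ωB97M-V/def2-TZVP//B3LYP-D3(BJ)/def2-SVP in the gas phase. On the height of the saddle point, the blind forecast of 26.0 kcal/mol for the barrier in electronic energy above the separated molecules at ωB97M-V/def2-TZVP//B3LYP-D3(BJ)/def2-SVP in the gas phase lies 5.6 kcal/mol over the calculated value.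

The same saddle point also has a barrier of 24.2 kcal/mol in electronic energy above the complex of the two partners at ωB97M-V/def2-TZVP//B3LYP-D3(BJ)/def2-SVP in the gas phase. How far apart do the two zeros lie on the geometry's own level? Counted from the complex of the two partners the barrier in electronic energy at B3LYP-D3(BJ)/def2-SVP in the gas phase is 5.5 kcal/mol higher than counted from the separated molecules. One caution: in a basis of this size each partner borrows the other's basis functions once the two are close, which lowers the complex and the transition state by a few kcal/mol against the separated molecules (basis-set superposition).

Next question: what do other levels make of the same geometries? Side by side, the barrier in electronic energy above the separated molecules in the gas phase, always with the saddle point and the minima on both sides as optimised at B3LYP-D3(BJ)/def2-SVP, comes to 12.7 kcal/mol at B3LYP-D3(BJ)/def2-SVP, 17.3 kcal/mol at M06-2X/6-31G(d), 11.9 kcal/mol at PBE0-D3(BJ)/def2-SVP, 14.6 kcal/mol at PBE0-D3(BJ)/def2-TZVP and 20.4 kcal/mol at ωB97M-V/def2-TZVP. Worth noting each shift against the level of the geometries, one at a time. Going from B3LYP-D3(BJ)/def2-SVP to M06-2X/6-31G(d)//B3LYP-D3(BJ)/def2-SVP, in electronic energy in the gas phase, raises the barrier, counted from the separated molecules, by 4.6 kcal/mol. Next, going from B3LYP-D3(BJ)/def2-SVP to PBE0-D3(BJ)/def2-SVP//B3LYP-D3(BJ)/def2-SVP, in electronic energy in the gas phase, moves the barrier, counted from the separated molecules, by 0.8 kcal/mol, which counts as about the same. And going from B3LYP-D3(BJ)/def2-SVP to PBE0-D3(BJ)/def2-TZVP//B3LYP-D3(BJ)/def2-SVP, in electronic energy in the gas phase, raises the barrier, counted from the separated molecules, by 1.9 kcal/mol.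

Last, where the step leads. The path closes with a reaction energy in electronic energy between the minima at the two ends of the path at ωB97M-V/def2-TZVP//B3LYP-D3(BJ)/def2-SVP in the gas phase that comes to -53.2 kcal/mol. The geometry's own level yields a reaction energy in electronic energy between the minima at the two ends of the path at B3LYP-D3(BJ)/def2-SVP in the gas phase that comes to -57.6 kcal/mol. The two sides show a reaction energy in electronic energy between the separate, relaxed molecules of the two sides at ωB97M-V/def2-TZVP//B3LYP-D3(BJ)/def2-SVP in the gas phase that comes to -57.0 kcal/mol. The blind forecast of -57.0 kcal/mol for the reaction energy in electronic energy between the separate, relaxed molecules of the two sides at ωB97M-V/def2-TZVP//B3LYP-D3(BJ)/def2-SVP in the gas phase is exactly the calculated value and counts as a hit.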